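The reactant `CC(C)C[C@H:2]([O:9][CH:4]=[CH2:6])[CH:5]=[CH2:8]` is an ether whose oxygen O9 joins two unsaturated arms. On one side O9 is bonded to C4, which carries a double bond to the terminal methylene C6. On the other side O9 is bonded to C2, a carbon that bears an isobutyl chain and a vinyl group made of C5 and the terminal methylene C8.

What has to change to reach `CC(C)C/[CH:2]=[CH:5]\[CH2:8][CH2:6][CH:4]=[O:9]`? C6-C8 forms and O9-C2 breaks. C4-O9 rises to a double bond and C2-C5 rises to a double bond. C6-C4 drops to a single bond and C5-C8 drops to a single bond. At the transition state the reacting atoms form a ring of six atoms, in a chair. The product is an aldehyde with a cis alkene between C2 and C5.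

How high should the climb be? The forecaster reasoned that the isobutyl chain on C2 would loosen the breaking bond to oxygen. It reasoned that the alkyl group would support a partial positive character growing on C2. The barrier was therefore expected near the usual aliphatic value for this rearrangement, slightly reduced.

What should the step release? The forecaster argued that a strong carbonyl double bond would replace a weaker single bond to oxygen. It thought the internal alkene would add some stabilisation, while the cis geometry was expected to take a bit of it back.

Before any energy, the convention: energies are given in electronic energy at ωB97M-V/def2-TZVP//B3LYP-D3(BJ)/def2-SVP in the gas phase, unless something else is named, and a barrier is counted from the reactant at its lowest located minimum. For the saddle point the calculation finds a barrier in electronic energy above the reactant at its lowest located minimum at ωB97M-V/def2-TZVP//B3LYP-D3(BJ)/def2-SVP in the gas phase that comes to 33.6 kcal/mol. On that height, the blind forecast of 27.0 kcal/mol for the barrier in electronic energy above the reactant at its lowest located minimum at ωB97M-V/def2-TZVP//B3LYP-D3(BJ)/def2-SVP in the gas phase was 6.6 kcal/mol too low.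

Across the two sides of the step there is a reaction energy of -16.4 kcal/mol in electronic energy between the separate, relaxed molecules of the two sides at ωB97M-V/def2-TZVP//B3LYP-D3(BJ)/def2-SVP in the gas phase. The blind forecast of -17.0 kcal/mol for the reaction energy in electronic energy between the separate, relaxed molecules of the two sides at ωB97M-V/def2-TZVP//B3LYP-D3(BJ)/def2-SVP in the gas phase was 0.6 kcal/mol too low, which counts as a hit.

Which number is the barrier once the vibrations are counted? Adding zero-point energy leads to a barrier in electronic energy with zero-point energy above the reactant at its lowest located minimum at ωB97M-V/def2-TZVP//B3LYP-D3(BJ)/def2-SVP in the gas phase that comes to 32.6 kcal/mol.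

The enthalpy of activation is the difference in heat content between saddle point and reactant, made of the electronic energy, the zero-point energy and the thermal terms. Here going from electronic energy to enthalpy at B3LYP-D3(BJ)/def2-SVP in the gas phase lowers the barrier, counted from the reactant at its lowest located minimum, by 1.5 kcal/mol.

What does the free energy do? In the harmonic treatment, going from electronic energy to free energy (harmonic, 1 atm) at B3LYP-D3(BJ)/def2-SVP in the gas phase moves the barrier, counted from the reactant at its lowest located minimum, by 0.0 kcal/mol, which counts as about the same.

With the other treatment of low modes and the other standard state, the same saddle point has a barrier in free energy (low modes after Grimme, 1 M) above the reactant at its lowest located minimum at ωB97M-V/def2-TZVP//B3LYP-D3(BJ)/def2-SVP in the gas phase that comes to 33.3 kcal/mol.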